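How high is the barrier for `N#CC[C:1]#[CH:9].C[S:4][OH:2]>>C[S@@:4]([C:1](CC#N)=[CH2:9])=[O:2]`, and how much does that number depend on the level of theory?

Let us begin with the bonds, going by the labels. C1-S4 forms, C9-H2 forms, and O2-H2 breaks. Now read each side of the drawing slowly. On the left, H2 is bonded to O2, and S4 carries O2 and a methyl group. On the right, the former H2 is bonded to C9, and S4 carries O2, the methyl group and C1. The carbons C1 and C9 are joined by a triple bond on the left and by a double bond on the right, and the S4-O2 bond goes from single to double. The methylene carbon with its cyano group stays on C1 on both sides. Two molecules go in, one comes out, and every atom of both ends up in that one product.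

The step drawn here, read from left to right, is a syn addition of a sulfenic acid to an alkyne over five centres, giving the vinyl sulfoxide.

The drawing tells us which bonds change, and it carries no energy. For an energy we need a saddle point and the minima on both sides, and these were optimised at B3LYP-D3(BJ)/def2-SVP. The energies at M06-2X/def2-TZVP and ωB97X-D/def2-SVP are single points on the structures from that optimisation. Two questions are open now. What does each of these other levels do to the barrier? And how high is the barrier at each level?

One convention before the numbers: energies are given in electronic energy at B3LYP-D3(BJ)/def2-SVP in the gas phase and a barrier is counted from the separated molecules, unless something else is named.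

Take the shifts, and begin with M06-2X/def2-TZVP. Set against B3LYP-D3(BJ)/def2-SVP, M06-2X/def2-TZVP//B3LYP-D3(BJ)/def2-SVP raises the barrier, counted from the separated molecules, by 6.4 kcal/mol; both barriers are in electronic energy in the gas phase. Next comes ωB97X-D/def2-SVP. Set against B3LYP-D3(BJ)/def2-SVP, ωB97X-D/def2-SVP//B3LYP-D3(BJ)/def2-SVP raises the barrier, counted from the separated molecules, by 5.2 kcal/mol; both barriers are in electronic energy in the gas phase.

With the shifts in hand, we can turn to the barriers themselves, starting from the level of the optimisation and keeping the same order after it. Keeping the structures of the saddle point and of the minima on both sides as B3LYP-D3(BJ)/def2-SVP gave them, the barrier in electronic energy above the separated molecules in the gas phase is 4.5 kcal/mol at B3LYP-D3(BJ)/def2-SVP, 10.9 kcal/mol at M06-2X/def2-TZVP and 9.7 kcal/mol at ωB97X-D/def2-SVP.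

Now look at the far end of the step, where the vinyl sulfoxide stands. How does its energy compare with that of the two starting molecules? The calculation gives a reaction energy of -29.3 kcal/mol at B3LYP-D3(BJ)/def2-SVP in the gas phase, in electronic energy, between the separate, relaxed molecules of the two sides. The first of the single-point levels comes to a reaction energy of -30.8 kcal/mol at M06-2X/def2-TZVP//B3LYP-D3(BJ)/def2-SVP in the gas phase, in electronic energy, between the separate, relaxed molecules of the two sides. The second yields a reaction energy of -28.0 kcal/mol at ωB97X-D/def2-SVP//B3LYP-D3(BJ)/def2-SVP in the gas phase, in electronic energy, between the separate, relaxed molecules of the two sides.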